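The bonds to be made in `CCC/[CH:1]=[N+:8]1/CCC(=O)[N-:5]1.C[CH:4]=[O:3]>>CCC[C@H:1]1[N:8]2CCC(=O)[N:5]2[O:3][C@H:4]1C` are C1-C4 and N5-O3. In `CCC/[CH:1]=[N+:8]1/CCC(=O)[N-:5]1`, C1 carries the propyl chain and is double-bonded to N8, which bears the positive charge. N8 is bonded in turn to N5, which bears the negative charge, and both nitrogen atoms belong to a five-membered ring that also holds the carbonyl group next to N5. C1, N8 and N5 thus form a chain of three atoms, and its two ends, C1 and N5, are the atoms that take up C4 and O3. In `C[CH:4]=[O:3]`, C4 carries the methyl group and one hydrogen and is double-bonded to O3. C1-N8 drops to a single bond, and C4-O3 drops to a single bond. The product `CCC[C@@H:1]1[C@H:4](C)[O:3][N:5]2C(=O)CC[N:8]12` carries no formal charge and has two five-membered rings that share the bond between the two nitrogen atoms; O3 is bonded to C4 and N5.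

The step drawn here, read from left to right, is a 1,3-dipolar cycloaddition of an azomethine imine to a carbonyl group. This way round is one of two ways in which these two partners could add; calculation alone does not settle which way such partners take in an experiment.

The saddle point of this step has the exo shape, and it was optimised, like the minima on both sides, at B3LYP-D3(BJ)/def2-SVP. Every other level named below is a single point on those structures. Three questions are open. How high is the barrier at the level of the optimisation? What does each of the other levels give for this saddle point? How far does each of those barriers lie from the one of the optimisation?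

The level is B3LYP-D3(BJ)/def2-SVP in the gas phase, the energies are given in electronic energy and a barrier is counted from the separated molecules, unless something else is named. For this saddle point, the optimisation itself yields a barrier that comes to 21.3 kcal/mol above the separated molecules, in electronic energy at B3LYP-D3(BJ)/def2-SVP in the gas phase. B3LYP/def2-SVP shares its basis set with the level of the optimisation. Its single point gives a barrier that comes to 28.9 kcal/mol above the separated molecules, in electronic energy at B3LYP/def2-SVP//B3LYP-D3(BJ)/def2-SVP in the gas phase. The next two levels have one basis set in common. The calculation returns a barrier that comes to 22.6 kcal/mol above the separated molecules, in electronic energy at PBE0-D3(BJ)/def2-TZVP//B3LYP-D3(BJ)/def2-SVP in the gas phase. The second of the pair gives a barrier that comes to 24.3 kcal/mol above the separated molecules, in electronic energy at ωB97M-V/def2-TZVP//B3LYP-D3(BJ)/def2-SVP in the gas phase. The last level has a basis set of its own. Its single point delivers a barrier that comes to 23.9 kcal/mol above the separated molecules, in electronic energy at ωB97X-D/6-311+G(d,p)//B3LYP-D3(BJ)/def2-SVP in the gas phase.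

Now the energy between the two sides of the reaction. The optimised minima themselves give a reaction energy that comes to 14.4 kcal/mol between the separate, relaxed molecules of the two sides, in electronic energy at B3LYP-D3(BJ)/def2-SVP in the gas phase. In the same order of levels, the next single point yields a reaction energy that comes to 21.3 kcal/mol between the separate, relaxed molecules of the two sides, in electronic energy at B3LYP/def2-SVP//B3LYP-D3(BJ)/def2-SVP in the gas phase. Then comes a reaction energy that comes to 11.9 kcal/mol between the separate, relaxed molecules of the two sides, in electronic energy at PBE0-D3(BJ)/def2-TZVP//B3LYP-D3(BJ)/def2-SVP in the gas phase. The pair with the shared basis set is completed by a reaction energy that comes to 10.3 kcal/mol between the separate, relaxed molecules of the two sides, in electronic energy at ωB97M-V/def2-TZVP//B3LYP-D3(BJ)/def2-SVP in the gas phase. The last single point gives a reaction energy that comes to 12.9 kcal/mol between the separate, relaxed molecules of the two sides, in electronic energy at ωB97X-D/6-311+G(d,p)//B3LYP-D3(BJ)/def2-SVP in the gas phase.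

The remaining question is the distance of each barrier from the one of the optimisation, taken once more in the same order. From B3LYP-D3(BJ)/def2-SVP to B3LYP/def2-SVP//B3LYP-D3(BJ)/def2-SVP the barrier, counted from the separated molecules, rises by 7.6 kcal/mol; both barriers are in electronic energy in the gas phase. Next, from B3LYP-D3(BJ)/def2-SVP to PBE0-D3(BJ)/def2-TZVP//B3LYP-D3(BJ)/def2-SVP the barrier, counted from the separated molecules, rises by 1.3 kcal/mol; both barriers are in electronic energy in the gas phase. For the second level of the pair, from B3LYP-D3(BJ)/def2-SVP to ωB97M-V/def2-TZVP//B3LYP-D3(BJ)/def2-SVP the barrier, counted from the separated molecules, rises by 3.0 kcal/mol; both barriers are in electronic energy in the gas phase. Lastly, from B3LYP-D3(BJ)/def2-SVP to ωB97X-D/6-311+G(d,p)//B3LYP-D3(BJ)/def2-SVP the barrier, counted from the separated molecules, rises by 2.6 kcal/mol; both barriers are in electronic energy in the gas phase.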